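Take a look at the reaction as drawn: `CCOC(=O)[C:5](=[O:4])[CH2:3][SiH:8](C)C>>CCOC(=O)[C:5]([O:4][SiH:8](C)C)=[CH2:3]`. Start at the reacting atoms and ask what each one carries. C5 is a carbonyl carbon with O4 as its double-bonded oxygen, and an ethyl ester group sits directly on it. On its other side C5 is joined to C3, a methylene carbon with two hydrogens. And Si8? It sits on C3 and bears two methyl groups and one hydrogen. The reactant `CCOC(=O)[C:5](=[O:4])[CH2:3][SiH:8](C)C` thus has a ketone and an ester side by side, with the silyl group on the carbon next to the ketone. In the product `[CH2:3]=[C:5]([O:4][SiH:8](C)C)C(=O)OCC` the ester group still sits on C5, and the silyl group now sits on O4. As drawn, from left to right, this step is a 1,3-shift of a silyl group from carbon to oxygen.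

Which atoms take part? Four of them, in a chain as drawn: Si8, C3, C5 and O4. What has to change to get from one side of the arrow to the other? Si8-O4 forms. Si8-C3 breaks. That makes one bond formed and one broken. The other two bonds of the chain stay between their atoms and change their order: C3-C5 rises to a double bond, and C5-O4 drops to a single bond.

What does each atom look like on the product side? O4 now has two neighbours, C5 and Si8. C3 has lost its silicon and stands as a methylene end with its two hydrogens, doubly bonded to C5. C5 has three neighbours in both structures: O4, C3 and the ester carbon. Si8 keeps its two methyl groups and its hydrogen and has four neighbours on either side of the arrow, with oxygen in place of carbon as the fourth.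

Does anything happen in the ester group? No: its carbonyl, its oxygen and its ethyl chain are drawn alike on both sides. Both structures are neutral as drawn, and one molecule goes in and one comes out. Now you can ask the real question: how far have Si8-O4 and Si8-C3 come at the saddle point, and where does this step stand among its like?

Counted from the minimum at the reactant end of the path, the energies are electronic, at B3LYP-D3(BJ)/def2-SVP in the gas phase; how far a bond has come is measured by the share made of its change in Wiberg bond order from end to end of the path. 35.8 kcal/mol is the barrier, -11.0 kcal/mol the reaction energy. At the saddle point Si8-O4 measures 2.01 Å (bond order 0.37) and Si8-C3 measures 2.28 Å (bond order 0.37). The 136 steps of its class, computed alike, have a median of 54% for how far the two forming and breaking bonds have come at the saddle point, and eight of ten lie between 52% and 55%; here it is 52% on the mean: this step lies at the lower edge of that span, within a point of its end. Of these steps the half with a reaction energy of -7.9 kcal/mol or under has its saddle points at a median of 53%, the other half at 54%: within a point of each other: in this class the two halves do not part; this step is of the more downhill half. Three classes, computed alike and ordered by their median reaction energies, each with that median and, behind it, the median of how far the bonds have come at its saddle points: a Diels-Alder reaction, 3,898 steps: -35.0 kcal/mol, 35%; a [2+2] cycloaddition of a ketene with an alkene to a cyclobutanone, 53 steps: -28.4 kcal/mol, 41%; this step's class, 136 steps: -7.9 kcal/mol, 54%. Within 2 points of the median of this step's class: there lie eight of ten or more of its steps, and so much a next step of the class has to allow for.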